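`C1CC1[N+:7](=[CH2:9])[O-:1].C[C:4]#[C:8]c1ccccn1`

Bonds first. C9-C4 and O1-C8 have to form, and the labels sit on this drawing: `C1CC1[N+:7](=[CH2:9])[O-:1].C[C:4]#[C:8]c1ccccn1>>C[C:4]1=[C:8](c2ccccn2)[O:1][N:7](C2CC2)[CH2:9]1`. No bond breaks outright. C9-N7 drops to a single bond. C4-C8 goes from a triple bond to a double bond. Now the atoms. C9 is the methylene carbon on N7. N7 also carries O1 and the cyclopropyl group. C4 bears the methyl group, and C8 bears the pyridine ring. C9 bonds to C4 and O1 bonds to C8, so a new ring closes through C4, C8, O1, N7 and C9. That ring has five atoms. The formal charges on N7 and O1 are gone in the product. The cyclopropyl group and the pyridine ring stay intact as drawn.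

As drawn, from left to right, this step is a 1,3-dipolar cycloaddition of a nitrone to an alkyne.

One saddle point lies between these two ends. How high is it? In which kind of energy do I count, and from which zero? How far does the number move when I change either? I take these one at a time, and I fix my convention now. What follows is electronic energy at ωB97M-V/def2-TZVP on geometries from B3LYP-D3(BJ)/def2-SVP in the gas phase, with each barrier counted from the separated molecules, wherever nothing else is named.

The calculation gives a barrier of 13.9 kcal/mol at ωB97M-V/def2-TZVP//B3LYP-D3(BJ)/def2-SVP in the gas phase, in electronic energy, above the separated molecules. Zero-point energy is my next stop, and there the saddle point stands at a barrier of 15.1 kcal/mol at ωB97M-V/def2-TZVP//B3LYP-D3(BJ)/def2-SVP in the gas phase, in electronic energy with zero-point energy, above the separated molecules. Enthalpy comes next, with a barrier of 14.6 kcal/mol at ωB97M-V/def2-TZVP//B3LYP-D3(BJ)/def2-SVP in the gas phase, in enthalpy, above the separated molecules.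

Now I move to free energy. The free energy of activation is the gap in Gibbs free energy between the transition state and the reactants, the quantity that enters the rate constant in transition-state theory. The harmonic treatment comes in with a barrier of 28.6 kcal/mol at ωB97M-V/def2-TZVP//B3LYP-D3(BJ)/def2-SVP in the gas phase, in free energy (harmonic, 1 atm), above the separated molecules. For the low modes I switch to Grimme's treatment and note a barrier of 29.0 kcal/mol at ωB97M-V/def2-TZVP//B3LYP-D3(BJ)/def2-SVP in the gas phase, in free energy (low modes after Grimme, 1 atm), above the separated molecules. The standard state is my final switch, and I land on a barrier of 27.1 kcal/mol at ωB97M-V/def2-TZVP//B3LYP-D3(BJ)/def2-SVP in the gas phase, in free energy (low modes after Grimme, 1 M), above the separated molecules.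

Now the starting point. Every barrier so far stands on the separated molecules. The two molecules can also sit together as a complex, a minimum at the reactant end of the path. From that zero I write down a barrier of 18.9 kcal/mol at ωB97M-V/def2-TZVP//B3LYP-D3(BJ)/def2-SVP in the gas phase, in electronic energy, above the complex of the two partners. In free energy, from the same zero, I write down a barrier of 20.9 kcal/mol at ωB97M-V/def2-TZVP//B3LYP-D3(BJ)/def2-SVP in the gas phase, in free energy (low modes after Grimme, 1 M), above the complex of the two partners.

How far apart do the two zeros lie? Counted from the complex of the two partners the barrier in electronic energy at B3LYP-D3(BJ)/def2-SVP in the gas phase is 7.5 kcal/mol higher than counted from the separated molecules. The depth of the complex is no sharp number here: in a double-zeta basis close partners borrow each other's basis functions, and that lowers both the complex and the transition state by a few kcal/mol against the separated molecules.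

One question remains: where does the step lead? The step has a reaction energy of -37.2 kcal/mol at B3LYP-D3(BJ)/def2-SVP in the gas phase, in electronic energy, between the minima at the two ends of the path. The same step has a reaction energy of -41.3 kcal/mol at ωB97M-V/def2-TZVP//B3LYP-D3(BJ)/def2-SVP in the gas phase, in electronic energy, between the minima at the two ends of the path.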